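How far along its path does the saddle point of this step lie, and where does that put it among steps of its kind?

Begin at the reactant end of the path, before any bond has started to change, and read the step as drawn: `COC(=O)[C:8]#[N+:9][S-:4].COC(=O)[C:1]#[C:5]c1ccccc1>>COC(=O)[c:8]1[n:9][s:4][c:5](-c2ccccc2)[c:1]1C(=O)OC`.

The step drawn here, read from left to right, is a 1,3-dipolar cycloaddition of a nitrile sulfide to an alkyne.

Take the nitrile sulfide, `COC(=O)[C:8]#[N+:9][S-:4]`, on its own. Its reacting chain runs through three atoms: carbon C8, nitrogen N9 and sulfur S4. C8 is triply bonded to N9, N9 carries the formal positive charge, and S4 carries the formal negative charge at the open end of the chain. C8 bears a methyl ester group, the one substituent of this molecule.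

Now the alkyne, `COC(=O)[C:1]#[C:5]c1ccccc1`. Its carbons C1 and C5 are joined by a triple bond, and the two ends differ: C1 bears a methyl ester group and C5 a phenyl group. Neither alkyne carbon carries a hydrogen.

The reacting ends of the nitrile sulfide are therefore C8 and S4, and those of the alkyne are C1 and C5. N9 stands between C8 and S4 and forms no new bond.

Read across to the product, `COC(=O)[c:8]1[n:9][s:4][c:5](-c2ccccc2)[c:1]1C(=O)OC`. Every atom of both molecules is still there, and the new ring has five members. Walk round it: C8, N9, S4, C5, C1, and back to C8.

Two bonds form between the molecules. C8-C1 forms between the carbon of the nitrile sulfide and the ester-bearing carbon of the alkyne. S4-C5 forms between the sulfur and the phenyl-bearing carbon.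

Two further bonds change while staying in place. C8-N9, drawn triple in the nitrile sulfide, stands as a ring bond in the product, and its bond order comes down. C1-C5, drawn triple in the alkyne, also stands as a ring bond in the product, and its bond order comes down as well.

Look at what the ring atoms carry at the end. C8 and C1 each keep their ester group, so the two ester groups stand on neighbouring ring carbons. C5 keeps its phenyl group and is bonded to S4 in the ring. N9 and S4 bear no substituent.

How far a bond has come means the share that it has made of its change in Wiberg bond order between the path's two ends; energies are electronic, at B3LYP-D3(BJ)/def2-SVP, in the gas phase, counted from the complex of the two partners.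

15.3 kcal/mol is the barrier, -70.0 kcal/mol the reaction energy.

The saddle point in numbers: C8-C1 2.29 Å (bond order 0.22) and S4-C5 2.84 Å (bond order 0.19).

On the mean the two forming bonds have come 17% of their way at the saddle point; the 205 steps of its class computed alike show a median of 18%, eight of ten between 16% and 20%: this step lies at the lower edge of that span, within a point of its end.

These steps split at their median reaction energy, -75.4 kcal/mol: the more downhill half has its saddle points at a median of 17%, the other half at 19%: in this class the bonds have come less far at the saddle points of the more downhill steps; this step is of the less downhill half.

Three classes computed alike, in the order of their median reaction energies, each with that median and with the median of how far the bonds have come at its saddle points: this step's class, 205 steps: -75.4 kcal/mol, 18%; a 1,3-dipolar cycloaddition of an azide to an alkene, 434 steps: -21.0 kcal/mol, 35%; a Nazarov cyclisation, 34 steps: -2.8 kcal/mol, 45%.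

A next step of this step's class has 2 points to allow for around the class's median: eight of ten or more of its steps keep within that; less far the more downhill that next step is. With the geometries unchanged, a better level, ωB97M-V/def2-TZVP, gives this step a reaction energy of -82.7 kcal/mol. At ωB97M-V/def2-TZVP the median reaction energy for this step's class would be about -83 kcal/mol in place of -75.4 kcal/mol.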